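The structure under discussion is `N#Cc1cc(S(=O)(=O)Nc2ncns2)ccc1[O:2][c:1]1ccc(Cl)[cH:7][c:10]1-[c:9]1[c:3]([CH3:6])cnn[cH:4]1`. Read from the far end of the drawing, a thiadiazole ring sits on the nitrogen of a sulfonamide, and the sulfur of that group is attached to a benzene ring. This ring also carries a nitrile, and on the carbon beside the nitrile it carries O2. From O2 the chain passes to a second benzene ring, which holds a chlorine atom and, at C10, the last ring of the drawing, a pyridazine attached through C9. The moving part is the single bond C9-C10. The neural network potential OrbMol v2 provided both geometries and energies. Next to the axis, C1 bears an ether oxygen, C7 bears a hydrogen, C3 bears a methyl group and C4 bears a hydrogen. The step is a rotation around the bond linking two aromatic rings, through the plane. Going through the plane brings C3 past C7 and C4 past C1. A second flat form, C3 beside C1, was left out.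

The forecaster, with only the drawing and the motion in hand, began from the four flanking positions and saw the passage as the better of the two possible flat forms, with the larger groups on opposite sides. No large group met another large group, and the case looked to the forecaster like the easier passage of a biaryl with a substituent on each ring beside the axis, far from a locked atropisomer. The methyl pressed against H7 was taken as the main cost, forcing angles at C9, C10 and their neighbours to splay, with some bending out of the plane, and it was expected to supply most of the barrier. The contact of H4 with O2 was judged much milder, for H4 stood on an electron-poor ring next to nitrogen, was somewhat acidic, and might even gain a weak attraction to the oxygen. The aryloxy group, the forecaster added, could also swing away by rotating about its bond to C1. Flattening was credited with recovering some conjugation, though little gain was seen for these two rings. The forecaster therefore committed to a moderate barrier and a start strongly twisted, short of fully perpendicular.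

The calculation follows the turn from start to end. The scale is gas-phase electronic energy, from the starting minimum, if nothing else is said. The turn passes through a saddle point 18.6 kcal/mol above the start in electronic energy. The barrier rests on one starting conformer. For the barrier in electronic energy the guess was 9.0 kcal/mol, 9.6 kcal/mol too low. The potential was fitted to ωB97M-V/def2-TZVPD. The same passage carries a free energy barrier of 20.3 kcal/mol at 298 K (Grimme's treatment of low modes). The end lies 3.3 kcal/mol above the start in electronic energy. In free energy at 298 K the end lies at 2.9 kcal/mol against the start. The end faces a barrier of 15.3 kcal/mol in electronic energy for the way back.

The geometry along the path reads as follows. At the start the angle between the two ring planes is about 75°, at the transition state 8°, at the end about 60°. The guess for the twist at the start, 60°, lay about 15° too narrow. The dihedral angle C3-C9-C10-C1 is -172° at the transition state. Where C3 passes C7, H6···H7 closes to 1.95 Å at the saddle point, and where C4 passes C1, H4···O2 closes to 2.11 Å at the saddle. The angle C3-C9-C10 is 122° at the start, 125° at the transition state and 123° at the end. At the transition state C9-C10 reads 1.50 Å; it is 1.49 Å at the start and 1.49 Å at the end.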